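`C/[C:2](N)=[C:6](/C)C[CH:1]=O`

To make: C2-H1 and C6-C1; to break: C1-H1; the step as drawn is `C/[C:2](N)=[C:6](/C)C[CH:1]=O>>C[CH:2](N)[C:6]1(C)C[C:1]1=O`. A carbon-carbon bond forms, a carbon-hydrogen bond forms, a carbon-hydrogen bond breaks and a carbon-carbon double bond becomes a single bond: this pattern the step shares with the other members of its class, steps that start from one molecule, all from a public data set, all recomputed alike. Membership goes by the changing bonds and by which of them share an atom, not by what else the molecule bears; the largest member has 9 non-hydrogen atoms. Note to self on the reactant: it is an open chain of five carbons, with the double bond between C2 and C6 and with C1 as the aldehyde carbon at one end, holding its oxygen and H1. C2 carries a methyl group and an amino group. C6 carries a methyl group and a methylene group, and that methylene is the only link between C6 and C1. In the reactant, C1 and C2 lie three bonds apart along the chain, and H1 has to go from one to the other. At the saddle point the reacting atoms C1, C6, C2 and H1 form a ring of four atoms. Both C6 and C1 are bonded to the methylene, so the new C6-C1 bond closes a ring of three carbons, and the product is a cyclopropanone with C1 as its carbonyl carbon. C2-C6 drops to a single bond, leaving C6 as a ring carbon with no hydrogen on it and C2 with the former H1 beside its methyl and amino groups. Both barriers are electronic energies in the gas phase, counted from the minimum at the reactant end of the path, on geometries from B3LYP-D3(BJ)/def2-SVP. This step's barrier is 67.4 kcal/mol at M06-2X/def2-TZVP and 68.1 kcal/mol at ωB97M-V/def2-TZVP: it moves by +0.7 kcal/mol. In its class, 53 steps computed alike, the same change comes to -0.5 kcal/mol in the median and to between -2.0 kcal/mol and +0.8 kcal/mol in eight of ten: this step lies inside that span. -0.5 kcal/mol: so small is the class's median move between M06-2X/def2-TZVP and ωB97M-V/def2-TZVP; for a next step of this class computed alike the allowance is what matters, 1.5 kcal/mol around the barrier at M06-2X/def2-TZVP with the median added; eight of ten or more of the counted steps lay inside. With nothing added this step's barriers at M06-2X/def2-TZVP and at ωB97M-V/def2-TZVP lie 0.7 kcal/mol apart; the class's median added gives a sum of 66.9 kcal/mol, 1.2 kcal/mol away: within the allowance; here the barrier at M06-2X/def2-TZVP taken as it is lies nearer than the sum. This step belongs to the 53 steps counted.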